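For the step `FC(F)(F)/[C:2](=[CH:1]\CCC[CH:4]=[CH2:7])[CH:8]=[CH2:5]>>FC(F)(F)[C:2]1=[CH:8][CH2:5][CH2:7][C@@H:4]2CCC[C@@H:1]21`, how high is the barrier, and how far does that number differ from one level of theory to the next on one set of optimised structures?

Two bonds form, C1-C4 and C5-C7, and none breaks outright. In the same step C1-C2 drops to a single bond, C8-C5 drops to a single bond, C4-C7 drops to a single bond, and C2-C8 rises to a double bond. As drawn, from left to right, this step is an intramolecular Diels-Alder reaction.

C2 carries the trifluoromethyl group, and three methylene groups link C1 to C4. The product as drawn holds a six-membered ring of C1, C2, C8, C5, C7 and C4, which shares the C1-C4 bond with a five-membered ring.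

The saddle point and the minima on both sides were optimised at B3LYP-D3(BJ)/def2-SVP in gas phase, and the transition state found there is cis. Every other level in this answer is a single point on those same optimised structures. Two questions stay open. How high does the saddle point lie above the reactant at the level of its own optimisation? What barrier and what reaction energy does each of the other levels give?

What follows is electronic energy at B3LYP-D3(BJ)/def2-SVP in the gas phase, with each barrier counted from the reactant at its lowest located minimum, wherever nothing else is named. For the barriers themselves, on the geometries optimised at B3LYP-D3(BJ)/def2-SVP, the saddle point's and those of the minima on both sides, the barrier in electronic energy above the reactant at its lowest located minimum in the gas phase comes to 18.7 kcal/mol at B3LYP-D3(BJ)/def2-SVP, 23.9 kcal/mol at B3LYP/def2-SVP, 21.3 kcal/mol at B3LYP-D3(BJ)/def2-TZVP, 16.4 kcal/mol at PBE0-D3(BJ)/def2-SVP, 18.1 kcal/mol at PBE0-D3(BJ)/def2-TZVP and 25.0 kcal/mol at ωB97X-D/def2-TZVP.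

Now the reaction energies, between the minima at both ends of the step. The starting value is a -41.1 kcal/mol reaction energy at B3LYP-D3(BJ)/def2-SVP in the gas phase, in electronic energy, between the reactant and the product, each at its lowest located minimum. Beside it stand a -38.2 kcal/mol reaction energy at B3LYP/def2-SVP//B3LYP-D3(BJ)/def2-SVP in the gas phase, in electronic energy, between the reactant and the product, each at its lowest located minimum and a -35.5 kcal/mol reaction energy at B3LYP-D3(BJ)/def2-TZVP//B3LYP-D3(BJ)/def2-SVP in the gas phase, in electronic energy, between the reactant and the product, each at its lowest located minimum. The next two are a -51.9 kcal/mol reaction energy at PBE0-D3(BJ)/def2-SVP//B3LYP-D3(BJ)/def2-SVP in the gas phase, in electronic energy, between the reactant and the product, each at its lowest located minimum and a -47.5 kcal/mol reaction energy at PBE0-D3(BJ)/def2-TZVP//B3LYP-D3(BJ)/def2-SVP in the gas phase, in electronic energy, between the reactant and the product, each at its lowest located minimum. The series closes with a -44.1 kcal/mol reaction energy at ωB97X-D/def2-TZVP//B3LYP-D3(BJ)/def2-SVP in the gas phase, in electronic energy, between the reactant and the product, each at its lowest located minimum.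

How far does each barrier stand from the one at the level of the optimisation? For the dispersion term, at B3LYP-D3(BJ)/def2-SVP, in electronic energy, the D3(BJ) dispersion term lowers the barrier, counted from the reactant at its lowest located minimum, by 5.2 kcal/mol. For a change of basis set, going from B3LYP-D3(BJ)/def2-SVP to B3LYP-D3(BJ)/def2-TZVP//B3LYP-D3(BJ)/def2-SVP, in electronic energy in the gas phase, raises the barrier, counted from the reactant at its lowest located minimum, by 2.6 kcal/mol. For a change of functional at the same basis set, going from B3LYP-D3(BJ)/def2-SVP to PBE0-D3(BJ)/def2-SVP//B3LYP-D3(BJ)/def2-SVP, in electronic energy in the gas phase, lowers the barrier, counted from the reactant at its lowest located minimum, by 2.3 kcal/mol. With functional and basis set both changed, going from B3LYP-D3(BJ)/def2-SVP to PBE0-D3(BJ)/def2-TZVP//B3LYP-D3(BJ)/def2-SVP, in electronic energy in the gas phase, moves the barrier, counted from the reactant at its lowest located minimum, by 0.6 kcal/mol: the two values count as about the same. Finally, going from B3LYP-D3(BJ)/def2-SVP to ωB97X-D/def2-TZVP//B3LYP-D3(BJ)/def2-SVP, in electronic energy in the gas phase, raises the barrier, counted from the reactant at its lowest located minimum, by 6.3 kcal/mol.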